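What do the drawn structures tell before any energy is known? In `CCO[C:9]([N:4](C)[CH2:5][CH:2]=[CH2:3])=[CH2:7]` the nitrogen N4 carries a methyl group, the allyl chain that begins at C5, and the carbon C9. C9 in turn bears an ethoxy group and a double bond to the methylene end C7. The allyl chain runs from C5 through C2 to the terminal methylene C3. To reach `CCO/[C:9](=[N:4]\C)[CH2:7][CH2:3][CH:2]=[CH2:5]`, C7-C3 forms and N4-C5 breaks. C9-N4 rises to a double bond, and C7-C9 drops to a single bond. C5-C2 rises to a double bond, and C2-C3 drops to a single bond. At the transition state the reacting atoms form a ring of six atoms, in a chair shape.

How high should the climb be? The forecaster reasoned that nitrogen and the ethoxy oxygen both push electron density toward C7, and that this should ease the shift. The forecaster argued that the nitrogen variant would still be harder than its oxygen counterpart, since a strong carbon-nitrogen bond has to go and the conjugation of the nitrogen lone pair would have to be given up. For the reaction energy it expected a clear release, since a carbon-nitrogen double bond and a carbon-carbon single bond would replace the enamine-type pattern.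

Which convention applies has to be fixed next: energies are given in electronic energy at ωB97M-V/def2-TZVP//B3LYP-D3(BJ)/def2-SVP in the gas phase, unless something else is named, and a barrier is counted from the reactant at its lowest located minimum. For this saddle point the calculation finds a barrier of 37.3 kcal/mol in electronic energy above the reactant at its lowest located minimum at ωB97M-V/def2-TZVP//B3LYP-D3(BJ)/def2-SVP in the gas phase. On the height of the climb, the blind forecast of 26.0 kcal/mol for the barrier in electronic energy above the reactant at its lowest located minimum at ωB97M-V/def2-TZVP//B3LYP-D3(BJ)/def2-SVP in the gas phase was 11.3 kcal/mol too low. The two sides of the reaction are separated by a reaction energy in electronic energy between the separate, relaxed molecules of the two sides at ωB97M-V/def2-TZVP//B3LYP-D3(BJ)/def2-SVP in the gas phase that comes to -11.4 kcal/mol. The blind forecast of -13.0 kcal/mol for the reaction energy in electronic energy between the separate, relaxed molecules of the two sides at ωB97M-V/def2-TZVP//B3LYP-D3(BJ)/def2-SVP in the gas phase was 1.6 kcal/mol too low, which counts as a hit.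

Is that one barrier the only correct way to quote this saddle point? Zero-point energy is the vibrational energy that a molecule keeps even in its lowest vibrational state. With this term included, going from electronic energy to electronic energy with zero-point energy at B3LYP-D3(BJ)/def2-SVP in the gas phase lowers the barrier, counted from the reactant at its lowest located minimum, by 1.2 kcal/mol. What does the thermal content do? In the next kind, going from electronic energy to enthalpy at B3LYP-D3(BJ)/def2-SVP in the gas phase lowers the barrier, counted from the reactant at its lowest located minimum, by 1.8 kcal/mol. The harmonic treatment yields a barrier of 37.6 kcal/mol in free energy (harmonic, 1 atm) above the reactant at its lowest located minimum at ωB97M-V/def2-TZVP//B3LYP-D3(BJ)/def2-SVP in the gas phase. How are the low modes handled? Treated after Grimme, they lead to a barrier of 36.8 kcal/mol in free energy (low modes after Grimme, 1 atm) above the reactant at its lowest located minimum at ωB97M-V/def2-TZVP//B3LYP-D3(BJ)/def2-SVP in the gas phase. What remains is the standard state, where the computed value is a barrier of 36.8 kcal/mol in free energy (low modes after Grimme, 1 M) above the reactant at its lowest located minimum at ωB97M-V/def2-TZVP//B3LYP-D3(BJ)/def2-SVP in the gas phase.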